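`C[S@@:4](=[O:3])[C:8]1(C#N)CCCC[CH2:6]1>>C[S:4][OH:3].N#C[C:8]1=[CH:6]CCCC1`

`C[S@:4](=[O:3])[C:8]1(C2CC2)CCCC[CH2:6]1>>C[S:4][OH:3].C1CC[CH:6]=[C:8](C2CC2)C1`

The two reactions shown share their class: either one, taken from left to right as drawn, is a sulfoxide syn elimination.

One group is all that changes from one member to the other: the cyano member carries a cyano group on C8 where the cyclopropyl member carries a cyclopropyl group. The left-hand side of each reaction is one molecule, built on a six-membered carbon ring. Ring atom C8 holds S4, a sulfur that bears O3 and a methyl group, and the neighbouring ring atom C6 holds H6, one of its two hydrogens. The right-hand side of each reaction is two molecules. One is the same for both members: a small chain of the methyl group, S4, O3 and H6. The other is the carbon ring, now with a double bond. Bond H6-O3 forms. C6-C8 rises to a double bond. H6-C6 breaks, and C8-S4 breaks. The sulfur-oxygen bond is drawn double on the left-hand side and single on the right-hand side. The changed group stands directly on an atom whose bonds change. On the left-hand side C8 holds it beside S4; on the right-hand side C8 holds it at one end of the double bond, with C6 at the other end.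

The four numbers rest on the structures optimised in the gas phase; reaction energies are ranked with their signs, the more negative being the lower, and not ranked at 1.0 kcal/mol or less apart; the reaction energies compared are electronic ones, from the single level B3LYP-D3(BJ)/def2-SVP; one definition serves both members: right-hand side less left-hand side, taken between the separate, relaxed molecules of the two sides.

In the gas phase, 9.4 kcal/mol is computed as the reaction energy of the cyano member, 10.1 kcal/mol as that of the cyclopropyl member; with a difference of 0.7 kcal/mol no lower member is named.

The cyano member has a reaction energy of 8.5 kcal/mol in a conductor-like polarizable continuum model of toluene, the cyclopropyl member one of 10.5 kcal/mol, so that the cyano member lies 2.0 kcal/mol lower.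

The difference, the cyclopropyl member's reaction energy less the cyano member's, is what a formal exchange would cost or give: the cyclopropyl member's reaction forwards together with the cyano member's backwards.

Between the gas phase and the conductor-like model of toluene the shifts in reaction energy are -0.9 kcal/mol for the cyano member, +0.4 kcal/mol for the cyclopropyl member; the difference reads +0.7 kcal/mol in the gas phase and +2.0 kcal/mol in the conductor-like model of toluene and so changes by 1.3 kcal/mol.

From 76 reactions of this class 80 pairs were formed and counted: this change of medium shifts a reaction energy by 0.3 kcal/mol and the difference within a pair by 0.5 kcal/mol, median sizes; in eight pairs out of ten the difference changes by at most 0.9 kcal/mol; a lower member can be named in the gas phase in 46 pairs: in the conductor-like model of toluene the same member is lower in 43, the other in none, and the call is too close in 3; this pair is one of the pairs counted for the class.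

On a further pair from this class, carry the difference in the gas phase over unchanged; eight times out of ten the difference in the conductor-like model of toluene lies within 0.9 kcal/mol of that; the lower member stays the lower in 43 of 46 pairs that can be ranked; single reaction energies are shifted no more than differences in this class: 0.3 kcal/mol against 0.5 kcal/mol in the median; whether the continuum model is right in itself, these counts do not say.

The rule, applied to this pair, misses by 1.3 kcal/mol, outside the 0.9 kcal/mol allowed; in the gas phase no lower member can be named, while in the conductor-like model of toluene the cyano member lies lower.

How often such an estimate holds was counted on some computed cases of the class; for further cases it may hold less often.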